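Look at what you start from: `c1ccc([CH:9]=[N+:3]=[N-:8])cc1` and `COC(=O)OC[C:5]#[CH:2]`. These same two molecules can join in two ways, and the paths differ in which end of the triple bond meets which end of the diazo group. Let us read the atoms. In the diazo molecule, C9 carries the phenyl ring and a hydrogen, N3 stands in the middle and N8 stands at the end. In the alkyne, C5 carries the methylene that leads to the methyl carbonate group, and C2 carries a hydrogen.

On the substituted carbon at carbon path, C9 meets C5 and N8 meets C2: `c1ccc([CH:9]=[N+:3]=[N-:8])cc1.COC(=O)OC[C:5]#[CH:2]>>COC(=O)OC[C:5]1=[CH:2][N:8]=[N:3][C@H:9]1c1ccccc1`. On the substituted carbon at nitrogen path the partners swap, and C9 meets C2 while N8 meets C5: `c1ccc([CH:9]=[N+:3]=[N-:8])cc1.COC(=O)OC[C:5]#[CH:2]>>COC(=O)OC[C:5]1=[CH:2][C@@H:9](c2ccccc2)[N:3]=[N:8]1`. What do the two have in common? Each path forms two new bonds and closes a five-membered ring. In both products C9-N3 drops to a single bond, and the triple bond C5-C2 is drawn double.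

And what differs? Walk round each ring. On the substituted carbon at carbon path, C9 is bonded directly to C5. On the substituted carbon at nitrogen path, C2 stands between C9 and C5, and C5 is bonded to N8.

Two questions are open. How far have the new bonds come at each transition state? And how high is each barrier? You will want bond orders for the first of these, and bond orders are Wiberg bond orders in the IAO basis, at B3LYP-D3(BJ)/def2-SVP.

Start with the path that joins C9 to C5. At the saddle point the reacting atoms form a ring of five atoms. The optimised structure has C9-C5 at 2.27 Å and N8-C2 at 2.25 Å at the transition state of the substituted carbon at carbon path. How far along are those bonds? C9-C5 has covered 29% of the way to its product bond order, and N8-C2 has covered 25% of the way to its product bond order.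

Now turn to the path that joins C9 to C2. Here too the reacting atoms form a ring of five atoms at the saddle point. This time the calculation finds C9-C2 at 2.20 Å and N8-C5 at 2.34 Å at the transition state of the substituted carbon at nitrogen path. And how far along are these two? C9-C2 has covered 31% of the way to its product bond order, while N8-C5 has covered 22% of the way to its product bond order.

On to your second question. Unless something else is named, barriers are counted from the separated molecules and given in electronic energy, in the gas phase, at ωB97M-V/def2-TZVP//B3LYP-D3(BJ)/def2-SVP. How high do the two saddle points stand? The barrier in electronic energy above the separated molecules at ωB97M-V/def2-TZVP//B3LYP-D3(BJ)/def2-SVP in the gas phase on the substituted carbon at carbon path, 14.3 kcal/mol, and that on the substituted carbon at nitrogen path, 13.4 kcal/mol, are about the same. How wide is the gap? The barrier in electronic energy above the separated molecules at ωB97M-V/def2-TZVP//B3LYP-D3(BJ)/def2-SVP in the gas phase of the substituted carbon at nitrogen path and that of the substituted carbon at carbon path lie 0.9 kcal/mol apart, which counts as about the same. What verdict can you give on the two paths? The substituted carbon at nitrogen path and the substituted carbon at carbon path lie too close to name a winner.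

Where along each path does the saddle point stand? The transition state is early in both paths.

Now look past the saddle points to the two five-membered rings. The reaction energy in electronic energy between the separate, relaxed molecules of the two sides at ωB97M-V/def2-TZVP//B3LYP-D3(BJ)/def2-SVP in the gas phase on the substituted carbon at nitrogen path, -55.8 kcal/mol, is higher than that on the substituted carbon at carbon path, -56.9 kcal/mol.

Here is one further pair of barriers, from the level of the geometries, for you to set beside the pair you met above. The barrier in electronic energy above the separated molecules at B3LYP-D3(BJ)/def2-SVP in the gas phase on the substituted carbon at carbon path, 9.7 kcal/mol, and that on the substituted carbon at nitrogen path, 10.2 kcal/mol, are about the same.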